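The bicyclic lactone `CS[C@@H]1C[C@H:4]2[C:2](=O)[O:1][C@@H:7]1[CH:3]=[CH:9]2` carries its carbonyl group at C2, which is bonded to O1 and C4. O1 is bonded to C7, and the bridgehead carbons C4 and C7 each stand next to an alkene carbon: C9 beside C4, C3 beside C7. A methylthio group sits on the ring carbon next to C7, and a methylene group links that carbon to C4.

The reaction as drawn is `CS[C@@H]1C[C@H:4]2[C:2](=O)[O:1][C@@H:7]1[CH:3]=[CH:9]2>>O=[C:2]=[O:1].CS[C@@H]1C[CH:4]=[CH:9][CH:3]=[CH:7]1`. C4-C2 and C7-O1 break, C2 leaves with O1 as carbon dioxide, and a cyclohexadiene remains that still bears the methylthio group. The step drawn here, read from left to right, is a retro-Diels-Alder loss of carbon dioxide from the bicyclic adduct of a 2-pyrone and an alkene.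

From the structures alone, a forecaster would picture the electrons moving in one closed cycle through the two breaking bonds and the alkene, with no intermediate on the way. The forecaster reasoned that the large driving force should bring the barrier down, and that two stretching sigma bonds should still keep it up. The forecaster argued that C7-O1 should run ahead of C4-C2, since the polar bond should gain from delocalization on the leaving fragment. Positive character at C7 should spread over the allyl unit, and the neighbouring methylthio group should reinforce the ordering. The forecaster reasoned that the strong release of energy should pull the transition state forward, and that the large reorganization of the atoms should keep it central.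

Now the path, from the reactant end onward. Energies are given in electronic energy at B3LYP-D3(BJ)/def2-SVP in the gas phase and a barrier is counted from the minimum at the reactant end of the path, unless something else is named. Bond orders are Wiberg bond orders in the IAO basis. The bonds to watch are C4-C2 and C7-O1. The point at 4% of the stretch of the path in which the bonds change has an electronic energy at B3LYP-D3(BJ)/def2-SVP in the gas phase of 9.0 kcal/mol above the minimum at the reactant end of the path, with 1.53 Å for C4-C2 (bond order 0.92), 1.66 Å for C7-O1 (0.79).

How many stages does the path run through? The blind forecast that the path would run in one stage holds: the path has a single stage.

Which of the two bonds moves ahead, C7-O1 or C4-C2? The forecast that C7-O1 would change before C4-C2 along the path holds: along the path C7-O1 changes before C4-C2. Along the same stretch, C7-O1 is half changed at 36% of the stretch of the path in which the bonds change, and C4-C2 is half changed at 60% of that stretch.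

Where does the transition state lie? The transition state comes at 51% of that stretch. At the transition state, C7-O1 is further along than C4-C2. The blind forecast that the transition state would be central holds: judged by how far the bond changes have come at the transition state, 53% on average (under 40% early, over 60% late), the transition state is central; the per cent of the stretch says where it lies on the way, which is another measure.

How high is the transition state? The calculation gives a 36.1 kcal/mol barrier above the minimum at the reactant end of the path, in electronic energy at ωB97M-V/def2-TZVP//B3LYP-D3(BJ)/def2-SVP in the gas phase. On the path itself the climb comes out as a 28.8 kcal/mol barrier above the minimum at the reactant end of the path, in electronic energy at B3LYP-D3(BJ)/def2-SVP in the gas phase. The blind forecast of 31.0 kcal/mol for the barrier in electronic energy above the minimum at the reactant end of the path at B3LYP-D3(BJ)/def2-SVP in the gas phase was 2.2 kcal/mol too high.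

C4-C2 and C7-O1 are the bonds to read again beyond the saddle point. The point at 75% of the stretch of the path in which the bonds change has an electronic energy at B3LYP-D3(BJ)/def2-SVP in the gas phase of 21.1 kcal/mol above the minimum at the reactant end of the path, with 2.06 Å for C4-C2 (bond order 0.27), 2.37 Å for C7-O1 (0.07). The point at 75% of that stretch is not the path's end: its energy stands 32.8 kcal/mol above the minimum at the product end of the path. The whole step comes to a -11.7 kcal/mol reaction energy between the minima at the two ends of the path, in electronic energy at B3LYP-D3(BJ)/def2-SVP in the gas phase.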